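Let us begin with what the forecaster could see: the drawn structures, the bonds that change, and the setting of the calculation. No energy, no distance, no bond order and no charge was open to it. We put the step on the board: `C[C@@H]1[C@@H](C=O)[C@@H:8]2[CH:1]=[N:5][C@H:3]1[N:6]=[N:7]2>>C[C@@H]1[C@@H](C=O)[CH:8]=[CH:1][N:5]=[CH:3]1.[N:7]#[N:6]`.

The step drawn here, read from left to right, is a retro-Diels-Alder loss of dinitrogen from the bicyclic adduct of an azine and an alkene.

Let us read the left side together. The bridgeheads are C3 and C8, and three two-atom bridges span them. One is the azo bridge of N6 and N7. One is the bridge of C1 and N5, joined by a double bond. The third is a pair of saturated carbons, one bearing the methyl group and the other the aldehyde group. C3 is bonded to N5 and to the methyl-bearing carbon, while C8 is bonded to C1 and to the aldehyde-bearing carbon. Two bonds break, C8-N7 and N6-C3, and the two nitrogens leave as dinitrogen. C8-C1 rises to a double bond, C1-N5 drops to a single bond and C3-N5 rises to a double bond. What remains is the six-membered ring `C[C@H]1C=NC=C[C@@H]1C=O`.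

The forecaster reasoned that the barrier should lie below that of a saturated analogue because diene-like conjugation would develop along the path. The forecaster expected N6-C3 to be stretched further than C8-N7 because the lone pair on N5 could feed into that lengthening bond. The forecaster thought the aldehyde group would slightly tighten C8-N7 by a mild inductive pull. The forecaster concluded that the transition state would be central.

Now we turn to the calculation, and we take the distances one at a time. At C8, the optimised structures have a C8-N7 distance of 1.51 Å at the reactant end of the path, and the saddle point has a C8-N7 distance of 1.88 Å at the transition state. The forecast of 2.05 Å for C8-N7 came out 0.17 Å too long.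

The partner bond shows an N6-C3 distance of 1.51 Å at the reactant end of the path, and the stretched structure carries an N6-C3 distance of 1.76 Å at the transition state. Turning to the distance at C3, the forecast of 2.20 Å for N6-C3 came out 0.44 Å too long. N6-C3 at the transition state, 1.76 Å, is shorter than C8-N7, 1.88 Å.

For the electrons, bond orders are Wiberg bond orders in the IAO basis and charges are IAO charges, at B3LYP-D3(BJ)/def2-SVP. The azo nitrogens come next. N7 carries a charge of -0.11 e on N7 at the reactant end of the path, and then a charge of -0.07 e on N7 at the transition state. N6 carries a charge of -0.10 e on N6 at the reactant end of the path, and then a charge of -0.05 e on N6 at the transition state.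

How far have the bonds come? The two breaking bonds show a bond order of 0.55 for C8-N7 and a bond order of 0.61 for N6-C3. Between the nitrogens we read a bond order of 2.33 for N7-N6. Around the ring we read a bond order of 1.26 for C8-C1, a bond order of 1.26 for C3-N5 and a bond order of 1.58 for N5-C1. C8-N7 stands at 41% of its change in bond order, and N6-C3 stands at 35% of its change in bond order. The two breaking bonds have made 38% of their change in bond order on average, with a synchronicity of 0.91 at the transition state. The blind forecast that the transition state would be central does not hold: this is an early transition state. The path has a single stage.

How high is the climb, and what lies beyond it? Unless something else is named, an energy here is an electronic energy with zero-point energy at ωB97M-V/def2-TZVP on geometries from B3LYP-D3(BJ)/def2-SVP in the gas phase, and a barrier is counted from the reactant at its lowest located minimum. The whole step comes with a -38.6 kcal/mol reaction energy in electronic energy with zero-point energy between the separate, relaxed molecules of the two sides at ωB97M-V/def2-TZVP//B3LYP-D3(BJ)/def2-SVP in the gas phase. For the saddle point itself, keeping the structures of the saddle point and of the minima on both sides as B3LYP-D3(BJ)/def2-SVP gave them, the barrier in electronic energy with zero-point energy above the reactant at its lowest located minimum in the gas phase is 5.5 kcal/mol at B3LYP-D3(BJ)/def2-SVP, 4.1 kcal/mol at B3LYP-D3(BJ)/def2-TZVP, 7.7 kcal/mol at M06-2X/6-311+G(d,p), 7.4 kcal/mol at M06-2X/def2-TZVP and 8.8 kcal/mol at ωB97M-V/def2-TZVP. The blind forecast of 28.0 kcal/mol for the barrier in electronic energy with zero-point energy above the reactant at its lowest located minimum at ωB97M-V/def2-TZVP//B3LYP-D3(BJ)/def2-SVP in the gas phase came out 19.2 kcal/mol too high.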